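Which bonds change when this diazo compound meets this alkyne, and what number belongs to the step?

Let us begin with the drawing, and with the groups on and next to the reacting atoms: `CC(=O)[C:1](C)=[N+:7]=[N-:8].N#C[C:5]#[C:9]C#N>>CC(=O)[C@:1]1(C)[N:7]=[N:8][C:9](C#N)=[C:5]1C#N`. As drawn, from left to right, this step is a 1,3-dipolar cycloaddition of a diazo compound to an alkyne.

In `CC(=O)[C:1](C)=[N+:7]=[N-:8]`, C1 bears a methyl group and an acetyl group. C1 is doubly bonded to N7, which has a formal positive charge, and N7 is doubly bonded to the end atom N8, which has a formal negative charge. In `N#C[C:5]#[C:9]C#N`, C5 and C9 are the two carbons of the triple bond, and each bears one cyano group. C1-C5 forms and N8-C9 forms, and C1, N7, N8, C9 and C5 make up a ring of five atoms in `CC(=O)[C@:1]1(C)[N:7]=[N:8][C:9](C#N)=[C:5]1C#N`. C1-N7 drops to a single bond. C5-C9, a triple bond in the alkyne, is a double bond in the product. N7 and N8 carry no formal charge in the product. C1 there bears four different groups and is drawn with a defined configuration.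

Each barrier stands above the separated molecules; the level is B3LYP-D3(BJ)/def2-SVP throughout, and the kind of energy is electronic; every structure stays as optimised in the gas phase; a solvent model changes the energy alone. This step's barrier is 8.2 kcal/mol in a conductor-like polarizable continuum model of acetonitrile and 7.6 kcal/mol in the SMD (solvation model based on density) continuum model of acetonitrile; the shift with the change of model is -0.6 kcal/mol. With 520 steps of this class counted, the shift of the barrier has -0.8 kcal/mol as its median and -1.3 kcal/mol to -0.2 kcal/mol as the span of eight in ten; this step is one of the counted; it lies within that span. Should a further step of the class come up, the class's rule gives that step's barrier in the SMD model of acetonitrile as the one in the conductor-like model of acetonitrile less 0.8 kcal/mol, the margin being 0.6 kcal/mol, the span's greatest distance from the median; the margin is as wide as the shift scatters in the class and says nothing of a model's accuracy; at 0.6 kcal/mol the margin is over half of the median's 0.8 kcal/mol: the rule says which way the barrier shifts rather than how far. For the step at hand, 8.2 kcal/mol less 0.8 kcal/mol gives 7.4 kcal/mol; computed in the SMD model of acetonitrile, the barrier is 7.6 kcal/mol, so that 0.2 kcal/mol lies between the two, inside the margin; with nothing taken off the gap would be 0.6 kcal/mol.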